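`CCO[C:2](=[O:1])[CH2:7][SiH:9](C)C>>CCO[C:2]([O:1][SiH:9](C)C)=[CH2:7]`

`C[SiH:9](C)[CH2:7][CH:2]=[O:1]>>C[SiH:9](C)[O:1][CH:2]=[CH2:7]`

Read from left to right, both reactions drawn here are of one class: each is a 1,3-shift of a silyl group from carbon to oxygen.

Both reactions share one reacting chain of Si9, C7, C2 and O1: Si9 carries two methyl groups and one hydrogen atom, C7 is a methylene carbon, and C2 is double-bonded to O1. The Si9-O1 bond forms and the Si9-C7 bond breaks. In the same step, C7-C2 rises to a double bond and C2-O1 drops to a single bond. The ethoxy member is an ethyl ester, and the hydrogen member is an aldehyde. The one group that differs stands on C2: an ethoxy group, bonded through its oxygen, in the ethoxy member, and a hydrogen atom in the hydrogen member. C2 is the neighbour of O1 and of C7, the atoms that gain and lose the silicon. Each product has a methylene end at C7, double-bonded to C2, and a dimethylsilyl group on O1. In the ethoxy member's product, C2 also bears the ethoxy group; in the hydrogen member's product, a silyl enol ether, it bears hydrogen.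

For either member a barrier is the height above the reactant at its lowest located minimum; the kind of energy and the medium stay the same throughout: electronic energy, in the gas phase; both levels are asked on one set of geometries, optimised at B3LYP-D3(BJ)/def2-SVP; a gap is called only where it is larger than 1.0 kcal/mol. At M06-2X/def2-TZVP the barrier is 35.8 kcal/mol for the ethoxy member and 32.4 kcal/mol for the hydrogen member, a gap of 3.4 kcal/mol with the hydrogen member as the lower. The barriers at ωB97M-V/def2-TZVP are 35.1 kcal/mol for the ethoxy member and 31.8 kcal/mol for the hydrogen member, a gap of 3.3 kcal/mol with the hydrogen member as the lower. The change from M06-2X/def2-TZVP to ωB97M-V/def2-TZVP moves the ethoxy member's barrier by -0.7 kcal/mol and the hydrogen member's by -0.6 kcal/mol: the gap (the hydrogen member's barrier less the ethoxy member's) goes from -3.4 kcal/mol to -3.3 kcal/mol and so moves by 0.1 kcal/mol. Across 196 counted pairs of 185 reactions in this class, the same change of level moves a barrier by 0.6 kcal/mol in the median and a pair's gap by 0.2 kcal/mol, sizes without sign; eight of ten gaps move by 0.5 kcal/mol or less; where the gap is called at M06-2X/def2-TZVP, in 126 pairs, the order holds at ωB97M-V/def2-TZVP in 118, turns in none and is too close to call in 8; this pair is one of those counted. Should a further pair of this class come up, what the gap is at M06-2X/def2-TZVP serves as the estimate at ωB97M-V/def2-TZVP, and 0.5 kcal/mol is what eight of ten keep within; against a gap's 0.2 kcal/mol, a barrier's own median move is 0.6 kcal/mol: twice as much or more; none of these numbers says how accurate either level is. For this pair the gap's move is 0.1 kcal/mol: within the 0.5 kcal/mol of eight in ten; the hydrogen member has the lower barrier at M06-2X/def2-TZVP and at ωB97M-V/def2-TZVP alike: the order holds.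

How often such an estimate holds was counted on some computed cases of the class; for further cases it may hold less often.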